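Let us start at the reactant end of the path, with the two partners and every bond as drawn. One partner is the azomethine ylide `CC/[CH:8]=[N+:9](/C)[CH2-:5]`, the other is the alkene `C[C:3](CC#N)=[CH2:7]`. Here is the whole step, labels and all: `CC/[CH:8]=[N+:9](/C)[CH2-:5].C[C:3](CC#N)=[CH2:7]>>CC[C@@H:8]1[N:9](C)[CH2:5][C@@:3](C)(CC#N)[CH2:7]1`. The step drawn here, read from left to right, is a 1,3-dipolar cycloaddition of an azomethine ylide to an alkene.

Now read the drawing with me. In the ylide, N9 carries the formal positive charge and a methyl group. It is joined by a double bond to C8, which bears an ethyl group, and by a single bond to C5, a methylene end with the formal negative charge. In the alkene, C3 and C7 share the double bond; C7 is a methylene end, while C3 bears a methyl group and a cyanomethyl group. On the product side you find a five-membered ring of N9, C5, C3, C7 and C8, and the formal charges are gone. Count the changes with me: two bonds form, C8-C7 and C5-C3. C8-N9 drops to a single bond, and so does C7-C3. The path in the calculation is the exo one, and the reacting atoms at its transition state form a ring of five atoms. Two things are open for you: the place of the transition state on the path, and the order in which the new bonds change.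

You need two conventions for what is coming. For the energies, here the level is B3LYP-D3(BJ)/def2-SVP in the gas phase, energies are told in electronic energy and a barrier is measured from the complex of the two partners, save where something else is named. For the bonds, by bond order is meant the Wiberg bond order in the IAO basis, by charge the IAO charge.

Now put your finger on C8 and C7, then on C5 and C3, the two pairs of atoms that join. Once 25% of the stretch of the path in which the bonds change lies behind, the electronic energy at B3LYP-D3(BJ)/def2-SVP in the gas phase has come to 3.2 kcal/mol above the complex of the two partners; C8-C7 measures 2.59 Å (bond order 0.16), C5-C3 measures 2.68 Å (0.15).

Where does the transition state lie? The transition state comes at 36% of the stretch of the path in which the bonds change. How far have the bond changes come there? Judged by how far the bond changes have come at the transition state, 23% on average (under 40% early, over 60% late), the transition state is early; the per cent of the stretch says where it lies on the way, which is another measure. And how high does it stand? The calculation finds a 3.7 kcal/mol barrier above the complex of the two partners, in electronic energy at B3LYP-D3(BJ)/def2-SVP in the gas phase. Next to that number stands a 5.3 kcal/mol barrier above the complex of the two partners, in electronic energy at ωB97M-V/def2-TZVP//B3LYP-D3(BJ)/def2-SVP in the gas phase.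

Turn now to C8-C7 and C5-C3 themselves. Do they change together or one after the other? Along the path C8-C7 and C5-C3 change together. Which of the two has come further at the transition state? At the transition state, C8-C7 and C5-C3 are about equally far along. And where is each of them half changed? C8-C7 is half changed at 54% of the stretch of the path in which the bonds change, and C5-C3 is half changed at 57% of that stretch.

Go on along the path and come back to the same two pairs, C8 and C7, C5 and C3. Once 97% of the stretch of the path in which the bonds change lies behind, the electronic energy at B3LYP-D3(BJ)/def2-SVP in the gas phase has come to 42.0 kcal/mol below the complex of the two partners; C8-C7 measures 1.70 Å (bond order 0.93), C5-C3 measures 1.75 Å (0.89).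

The path goes on beyond the point at 97% of that stretch: the energy there is still 14.9 kcal/mol above the minimum at the product end of the path. The step has a reaction energy that comes to -56.9 kcal/mol between the minima at the two ends of the path, in electronic energy at B3LYP-D3(BJ)/def2-SVP in the gas phase.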